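Let us start with what the forecaster could see: the structures, the bonds that change, the level, the medium and what was asked, and no number from the calculation. We write the step on the board: `C[C:9]1=[C:8](c2ccc(C#N)cc2)[N:1](C)[C:3](=[O:2])[C:7]1=O>>C[C:9](/[C:8](c1ccc(C#N)cc1)=[N:1]/C)=[C:7]=O.[C-:3]#[O+:2]`. The step drawn here, read from left to right, is a loss of carbon monoxide from a pyrrole-2,3-dione to an imidoylketene.

Let us read the drawing together. The five-membered ring holds N1, C3, C7, C9 and C8. C3 carries O2, and C7 carries the other carbonyl oxygen. N1 and C9 each carry a methyl group, and C8 bears the para-cyanophenyl group. Two bonds break, N1-C3 and C3-C7, so C3 leaves with O2 as carbon monoxide. In the open chain that remains, N1-C8 rises to a double bond, C7-C9 rises to a double bond, and C9-C8 drops to a single bond, while in the departing fragment C3-O2 rises to a triple bond.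

Now the forecast. The forecaster reasoned that breaking an amide carbon-nitrogen bond along with a carbon-carbon bond should cost energy. The forecaster thought that the ketene product would give back only part of that energy. It judged the barrier from that balance. It concluded that the step would be uphill overall and that the transition state would be late. The forecaster reasoned that C3-C7 would be the weaker of the two breaking bonds and should be stretched the further at the transition state. The forecaster thought that N1-C3 would keep some amide character and would stretch less.

We turn to the calculation, where what follows is electronic energy at ωB97X-D/def2-TZVP on geometries from B3LYP-D3(BJ)/def2-SVP in the gas phase wherever nothing else is named, with each barrier counted from the minimum at the reactant end of the path. How high is the climb? The calculation gives a barrier of 50.6 kcal/mol in electronic energy above the minimum at the reactant end of the path at ωB97X-D/def2-TZVP//B3LYP-D3(BJ)/def2-SVP in the gas phase. The blind forecast of 36.0 kcal/mol for the barrier in electronic energy above the minimum at the reactant end of the path at ωB97X-D/def2-TZVP//B3LYP-D3(BJ)/def2-SVP in the gas phase was 14.6 kcal/mol too low. For the whole step we have a reaction energy in electronic energy between the minima at the two ends of the path at ωB97X-D/def2-TZVP//B3LYP-D3(BJ)/def2-SVP in the gas phase that comes to 35.6 kcal/mol. The path has a single stage.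

Let us go to the breaking bonds on the board. The ring has N1-C3 measuring 1.39 Å at the reactant end of the path, and the saddle point has N1-C3 measuring 2.11 Å at the transition state. The forecast of 1.70 Å for N1-C3 was 0.41 Å too short. We move along the ring to the carbon-carbon bond, with C3-C7 measuring 1.56 Å at the reactant end of the path, and the optimised saddle point shows C3-C7 measuring 2.27 Å at the transition state. The forecast of 2.10 Å for C3-C7 was 0.17 Å too short.

Next we want a measure of bonding, and charges are IAO charges and bond orders are Wiberg bond orders in the IAO basis, at B3LYP-D3(BJ)/def2-SVP. The saddle point carries N1-C3 with a bond order of 0.30 at the transition state, along with C3-C7 with a bond order of 0.24. The bond order of C3-C7 at the transition state, 0.24, is smaller than that of N1-C3, 0.30. In the remaining chain we find N1-C8 with a bond order of 1.68 at the transition state, C7-C9 with a bond order of 1.48 and C9-C8 with a bond order of 1.14. The departing fragment has C3-O2 with a bond order of 2.33.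

We can write the charges beside these. The departing carbon goes from a charge of 0.37 e on C3 at the reactant end of the path to a charge of 0.18 e on C3 at the transition state. The ring nitrogen goes from a charge of -0.17 e on N1 at the reactant end of the path to a charge of -0.24 e on N1 at the transition state. The ketene carbon goes from a charge of 0.30 e on C7 at the reactant end of the path to a charge of 0.43 e on C7 at the transition state.

Now we put the bond orders on a common scale. N1-C3 has covered 75% of the way to its product bond order, and C3-C7 has covered 73% of the way to its product bond order. The two breaking bonds have made 74% of their change in bond order on average, and the computed structure has a synchronicity of 0.99 at the transition state. As for the position of the saddle point along the path, the blind forecast that the transition state would be late holds: the transition state is late.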